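`c1coc([CH2:4][OH:3])n1.FC[CH:2]=[O:6]`

Start with what you can read off the drawing. C4 carries a hydroxyl group, O3 with its hydrogen H3, along with a second hydrogen, H4, and an oxazole ring. Its partner is an aldehyde: C2 is the carbonyl carbon, double-bonded to O6, and a fluoromethyl group is attached to it. Here is the step as drawn: `c1coc([CH2:4][OH:3])n1.FC[CH:2]=[O:6]>>c1coc([CH:4]=[O:3])n1.FC[CH2:2][OH:6]`. The step drawn here, read from left to right, is an uncatalysed transfer of two hydrogens from an alcohol to a carbonyl group.

Which bonds must change? H4 moves from C4 to C2, so H4-C4 breaks and H4-C2 forms. H3 moves from O3 to O6, so O3-H3 breaks and H3-O6 forms. Two bonds form and two break. Meanwhile C4-O3 rises to a double bond and C2-O6 drops to a single bond.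

What would you expect from these structures alone? The forecaster reasoned that the path should pass through a single transition state, with both hydrogens in flight at once and no intermediate. The forecaster thought that a step with no catalyst should have a barrier typical of hydride transfers between neutral partners. It reasoned that the exchange should be close to thermoneutral, so the transition state should sit near the middle of the path. It argued that O6 should become basic as H4 arrives. The forecaster expected O3-H3 to change before H3-O6, because proton transfer between two oxygens should be cheap.

Now to the calculation. Unless something else is named, barriers are counted from the complex of the two partners and given in electronic energy, in the gas phase, at B3LYP-D3(BJ)/def2-SVP. The bond orders are of Wiberg's kind, in the IAO basis. Follow the reaction along its path, starting from the reactant end.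

Where does the transition state lie? The transition state comes at 44% of the stretch of the path in which the bonds change. The blind forecast that the transition state would be central holds: early or late is judged here by the bond orders: on average the four forming and breaking bonds have come 47% of their way at the transition state (early under 40%, late over 60%), which makes it central; the place on the way, in per cent of the stretch, is a second measure.

How high is the climb to that point? The calculation arrives at a barrier of 37.7 kcal/mol above the complex of the two partners, in electronic energy at ωB97M-V/def2-TZVP//B3LYP-D3(BJ)/def2-SVP in the gas phase. Beside it stands a barrier of 31.7 kcal/mol above the complex of the two partners, in electronic energy at B3LYP-D3(BJ)/def2-SVP in the gas phase. The blind forecast of 30.0 kcal/mol for the barrier in electronic energy above the complex of the two partners at B3LYP-D3(BJ)/def2-SVP in the gas phase was 1.7 kcal/mol too low, which counts as a hit.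

Keep your eye on H4 and H3: the point at 50% of the stretch of the path in which the bonds change has an electronic energy at B3LYP-D3(BJ)/def2-SVP in the gas phase of 29.5 kcal/mol above the complex of the two partners, with 1.25 Å for H4-C2 (bond order 0.60), 1.12 Å for H3-O6 (0.53), 1.46 Å for H4-C4 (0.31), 1.27 Å for O3-H3 (0.34).

Do the bonds change together or one after the other? Along the path H4-C4 and O3-H3 change together. On the two bonds of the moving proton, the blind forecast that O3-H3 would change before H3-O6 along the path stays open: the calculation does not settle it. The forecast that the path would run in one stage holds: along the path the bonds change in one stage.

Now return to H4-C4 and O3-H3: the point at 93% of the stretch of the path in which the bonds change has an electronic energy at B3LYP-D3(BJ)/def2-SVP in the gas phase of 10.8 kcal/mol above the complex of the two partners, with 1.11 Å for H4-C2 (bond order 0.88), 0.98 Å for H3-O6 (0.77), 1.96 Å for H4-C4 (0.05), 1.65 Å for O3-H3 (0.10).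

The point at 93% of that stretch is not the path's end: its energy stands 8.3 kcal/mol above the minimum at the product end of the path. The calculation gives a 2.5 kcal/mol reaction energy between the minima at the two ends of the path, in electronic energy at B3LYP-D3(BJ)/def2-SVP in the gas phase.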